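Question: for the addition of `C=[CH:6][NH:5]N` across the double bond of `[CH2:1]=[CH:9]C` to give `C=CC[C@H](C)NN`, follow the changing bonds along the reaction path and state where the transition state lies, in which order the bonds change, and how high the barrier is.

Answer. Two bonds have to be made and one has to be broken. C1-C6 forms, C9-N5 forms, and N5-C6 breaks. The labelled equation is `C[CH:9]=[CH2:1].C=[CH:6][NH:5]N>>C=[CH:6][CH2:1][C@H:9](C)[NH:5]N`. In propene, `C[CH:9]=[CH2:1]`, C1 is the methylene end of the double bond and C9 is the carbon that carries the methyl group. In the second molecule, `C=[CH:6][NH:5]N`, C6 is a vinyl carbon, and it is bonded to N5, which carries one hydrogen and the terminal amino group. In the product, `C=[CH:6][CH2:1][C@H:9](C)[NH:5]N`, the vinyl group hangs on C1 and the hydrazine unit hangs on C9, so the two alkene carbons have been inserted between N5 and C6. C9 has become a stereocentre. C9-C1, drawn double in propene, drops to a single bond. The atoms C1, C9, N5 and C6 are joined into a ring of four atoms at the transition state.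

The drawn structures leave three things open. Where on the path does the energy maximum stand? Do the three bonds change as a group or in sequence? How high is the barrier?

Two conventions are needed for what comes next. On bonding, the charges are IAO charges and the bond orders are of Wiberg's kind, in the IAO basis. On energies, barriers are counted from the complex of the two partners; unless something else is named they are given in electronic energy, in the gas phase, at B3LYP-D3(BJ)/def2-SVP.

Now walk from the reactant end toward the product end. The thing to look at on the way up is the pair of new contacts, carbon to carbon and carbon to nitrogen, set against the old bond from nitrogen to the vinyl carbon. The calculation locates the top of the path: the transition state lies at 39% of the stretch of the path in which the bonds change. At that place, 39% into the stretch of the path in which the bonds change, the electronic energy at B3LYP-D3(BJ)/def2-SVP in the gas phase stands at 58.1 kcal/mol above the complex of the two partners; C1-C6 is 2.28 Å long (bond order 0.33), C9-N5 is 1.62 Å long (0.73), N5-C6 is 1.48 Å long (0.92).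

This point is the saddle point, and its energy is the path's own barrier. The climb comes out as a 58.1 kcal/mol barrier in electronic energy above the complex of the two partners at B3LYP-D3(BJ)/def2-SVP in the gas phase. A single-point energy on the same geometries yields a 59.9 kcal/mol barrier in electronic energy above the complex of the two partners at ωB97M-V/def2-TZVP//B3LYP-D3(BJ)/def2-SVP in the gas phase.

Beyond the top, the question is what remains to be done in the ring of four. Look again at the same three distances and at their bond orders, and in particular at the bond between nitrogen and the vinyl carbon, which the product no longer has. Computed for a place on the product side, 75% into the stretch of the path in which the bonds change, the electronic energy at B3LYP-D3(BJ)/def2-SVP in the gas phase stands at 43.6 kcal/mol above the complex of the two partners; C1-C6 is 1.62 Å long (bond order 0.92), C9-N5 is 1.47 Å long (0.94), N5-C6 is 1.71 Å long (0.53).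

What is left is the question of sequence, taken pair by pair. For the two new bonds, along the path C9-N5 changes before C1-C6. For the carbon-carbon bond and the bond that is given up, along the path N5-C6 lags behind C1-C6. As to whether the sequence splits the path into parts, the path runs in one stage.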